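`C/[C:7](N)=[C:6](\N)[C:5](O)=[C:4](N)[NH2:2]`

The reacting atoms form a ring of six atoms: H2, N2, C4, C5, C6 and C7. Five of them lie in a chain, and the sixth, H2, closes the ring by bridging N2 and C7. The reaction as drawn is `C/[C:7](N)=[C:6](\N)[C:5](O)=[C:4](N)[NH2:2]>>[H]/[N:2]=[C:4](N)/[C:5](O)=[C:6](/N)[CH:7](C)N`.

In the reactant, N2 is the nitrogen of an amino group on C4, and H2 is one of its two hydrogens. C4 bears a second amino group and is double-bonded to C5, which carries a hydroxyl group. C5 is joined by a single bond to C6, which carries an amino group, and C6 is double-bonded to C7. C7 bears an amino group and a methyl group and has no hydrogen of its own. The chain from N2 to C7 therefore has two carbon-carbon double bonds, separated by one single bond, with a nitrogen at one end.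

In the product, the former H2 is bonded to C7, which now has four single bonds. N2 keeps one hydrogen and is double-bonded to C4. The second double bond of the chain joins C5 and C6. The methyl group and the hydroxyl group stay on their carbons, and so do the amino groups on C4, C6 and C7.

Setting the two drawings side by side gives the list of changes. C7-H2 forms and N2-H2 breaks, so one bond forms and one breaks. C4-N2 rises to a double bond, and C5-C6 rises to a double bond. C5-C4 drops to a single bond, and C6-C7 drops to a single bond. H2 therefore moves from one end of the chain to the other.

Three questions stand open. How high is the barrier to this move? Where on the path does the transition state lie? And do C7-H2 and N2-H2 change together, or one after the other?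

The two bonds to H2 are the ones to follow, through their lengths and their bond orders. In this account, the bond orders are of Wiberg's kind, in the IAO basis. What follows is electronic energy at B3LYP-D3(BJ)/def2-SVP in the gas phase wherever nothing else is named, with each barrier counted from the minimum at the reactant end of the path.

H2 is the atom to watch, with its distance to C7 and its distance to N2. At 25% of the stretch of the path in which the bonds change the electronic energy at B3LYP-D3(BJ)/def2-SVP in the gas phase is 12.3 kcal/mol above the minimum at the reactant end of the path, with C7-H2 at 1.85 Å (bond order 0.10), N2-H2 at 1.05 Å (0.79).

The next place to look is the top of the climb. The transition state lies at 48% of the stretch of the path in which the bonds change. At this saddle point H2 stands between N2 and C7, and the same two distances are the ones to read. At 48% of the stretch of the path in which the bonds change the electronic energy at B3LYP-D3(BJ)/def2-SVP in the gas phase is 18.6 kcal/mol above the minimum at the reactant end of the path, with C7-H2 at 1.47 Å (bond order 0.39), N2-H2 at 1.27 Å (0.50).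

The climb to this saddle point comes out as a barrier in electronic energy above the minimum at the reactant end of the path at B3LYP-D3(BJ)/def2-SVP in the gas phase that comes to 18.6 kcal/mol. Beside it stands a barrier in electronic energy above the minimum at the reactant end of the path at ωB97M-V/def2-TZVP//B3LYP-D3(BJ)/def2-SVP in the gas phase that comes to 23.3 kcal/mol.

The question of sequence concerns the two bonds to H2. The path has a single stage, and along the path N2-H2 and C7-H2 change together.

Past the saddle point, the distances from H2 to C7 and to N2 are again what there is to look at. At 98% of the stretch of the path in which the bonds change the electronic energy at B3LYP-D3(BJ)/def2-SVP in the gas phase is 3.0 kcal/mol below the minimum at the reactant end of the path, with C7-H2 at 1.10 Å (bond order 0.86), N2-H2 at 1.97 Å (0.05). The point at 98% of that stretch is not the path's end: its energy stands 7.4 kcal/mol above the minimum at the product end of the path. The calculation gives a -10.4 kcal/mol reaction energy in electronic energy between the minima at the two ends of the path at B3LYP-D3(BJ)/def2-SVP in the gas phase.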